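`CCC[CH2:4][S:1][S@:5](C(C)(C)C)=[O:2]`

I start with a ring of five reacting atoms: C4, S1, S5, O2, H4. I write the propyl member down: `CCC[CH2:4][S:1][S@:5](C(C)(C)C)=[O:2]>>CCC[CH:4]=[S:1].CC(C)(C)[S:5][OH:2]`. I read the drawing around the ring. H4-C4 breaks. H4-O2 forms. S1-S5 breaks. C4-S1 rises to a double bond, and S5-O2 drops to a single bond. One molecule gives two.

The partner in this pair is `CC(C)(C)[S@:5](=[O:2])[S:1][CH2:4]c1cc(F)cc(F)c1`. I compare the two drawings. The tert-butyl group on S5 stays. One thing differs: the group on C4, propyl in one member, 3,5-difluorophenyl in the other. C4 is a reacting atom, and it loses a bond in this step. So the change sits directly on the ring.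

I have three questions. How high is the barrier in each member? What happens at H4, and what at S1-S5? What charge does S5 carry at the saddle point?

One convention comes now: what follows is electronic energy at ωB97M-V/def2-TZVP on geometries from B3LYP-D3(BJ)/def2-SVP in the gas phase, with each barrier counted from the reactant at its lowest located minimum, wherever nothing else is named. In the calculation, going from the 3,5-difluorophenyl member to the propyl member raises the barrier in electronic energy above the reactant at its lowest located minimum at ωB97M-V/def2-TZVP//B3LYP-D3(BJ)/def2-SVP in the gas phase by 3.9 kcal/mol, from 23.9 kcal/mol to 27.8 kcal/mol. For the saddle points I need one convention more: charges are IAO charges and bond orders are Wiberg bond orders in the IAO basis, at B3LYP-D3(BJ)/def2-SVP.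

The group stands on C4. The bonds to ask about now are H4-C4 and H4-O2. The propyl saddle point has lengths of 1.20 Å for H4-O2 and 1.40 Å for H4-C4 and 2.60 Å for S1-S5 at the transition state of the propyl member. H4-C4 and H4-O2 are about equally far along at the transition state of the propyl member. The optimised structure of the other member has lengths of 1.22 Å for H4-O2 and 1.38 Å for H4-C4 and 2.53 Å for S1-S5 at the transition state of the 3,5-difluorophenyl member. At the transition state of the 3,5-difluorophenyl member, H4-C4 and H4-O2 are about equally far along. Side by side, the two members are about the same in the H4-O2 distance, the H4-C4 distance, the charge on H4, the charge on C4, the charge on S1 and the charge on O2, all at the transition state.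

Where do the two saddle points stand on the path? The transition state is central in both members. And the end of the step? The reaction energy in electronic energy between the separate, relaxed molecules of the two sides at ωB97M-V/def2-TZVP//B3LYP-D3(BJ)/def2-SVP in the gas phase for the 3,5-difluorophenyl member, 19.6 kcal/mol, is lower than that for the propyl member, 21.3 kcal/mol.

I go on to S1-S5. S1 is bonded to C4, and S5 is bonded to S1. S1-S5 at the transition state of the propyl member, 2.60 Å, is longer than that bond at the transition state of the 3,5-difluorophenyl member, 2.53 Å. S5 also carries O2. What charge does S5 hold at the two saddle points? The charge on S5 at the transition state of the 3,5-difluorophenyl member, 0.67 e, is more positive than that at the transition state of the propyl member, 0.62 e.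

Does the charge on S5 go along with the barrier here?

In this pair the lower barrier in electronic energy above the reactant at its lowest located minimum at ωB97M-V/def2-TZVP//B3LYP-D3(BJ)/def2-SVP in the gas phase goes with the more positive charge on S5 at the transition state.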